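`COC(=O)[CH:6]=[N+:4]=[N-:7].COC(=O)C[C:3](C)=[CH2:1]`

The ring in which the bonds change has five atoms: C6, N4 and N7 from the diazo compound, C3 and C1 from the alkene. The reaction as drawn is `COC(=O)[CH:6]=[N+:4]=[N-:7].COC(=O)C[C:3](C)=[CH2:1]>>COC(=O)C[C@@:3]1(C)[N:7]=[N:4][C@H:6](C(=O)OC)[CH2:1]1`.

The step drawn here, read from left to right, is a 1,3-dipolar cycloaddition of a diazo compound to an alkene.

In the diazo compound, C6 carries a hydrogen and an ester group and is double-bonded to N4, which bears the formal positive charge; N4 is double-bonded in turn to the terminal N7, which bears the formal negative charge. In the alkene, C1 is the methylene end of the double bond, and C3 carries a methyl group and a methylene group joined to an ester group. Reading the two sides of the drawing against each other, two bonds form: C6-C1 and N7-C3. The drawn double bonds C1-C3 and C6-N4 each drop to a single bond. The product as drawn holds a five-membered ring, running from C3 through N7, N4, C6 and C1 back to C3, with a double bond between N7 and N4 and no formal charge.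

The drawing settles the connectivity and leaves open the energy profile of the step and the place of its transition state. For these, the discussion turns to the calculation. The setting, unless another is named: electronic energy, B3LYP-D3(BJ)/def2-SVP, the gas phase, with a barrier measured from the complex of the two partners. The charges are IAO charges and the bond orders are of Wiberg's kind, in the IAO basis. Along the path the bonds change in one stage.

The pairs of atoms to watch are C6 with C1 and N7 with C3. 4% into the stretch of the path in which the bonds change, the electronic energy at B3LYP-D3(BJ)/def2-SVP in the gas phase stands at 12.7 kcal/mol above the complex of the two partners; C6-C1 is 2.58 Å long (bond order 0.06), N7-C3 is 2.55 Å long (0.05).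

Where does the transition state lie? The transition state comes at 38% of the stretch of the path in which the bonds change. How high does it stand? The calculation gives a barrier of 22.5 kcal/mol at B3LYP-D3(BJ)/def2-SVP in the gas phase, in electronic energy, above the complex of the two partners. Beside it stands a barrier of 23.3 kcal/mol at ωB97M-V/def2-TZVP//B3LYP-D3(BJ)/def2-SVP in the gas phase, in electronic energy, above the complex of the two partners. How far have the bond changes come there? Judged by how far the bond changes have come at the transition state, 35% on average (under 40% early, over 60% late), the transition state is early; the per cent of the stretch says where it lies on the way, which is another measure. At this transition state the non-reacting carbonyl group on C6 is s-trans, with its oxygen on the side of its bond to C6 away from the double bond C6-N4.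

The bonds to look at next are again C6-C1 and N7-C3. 49% into the stretch of the path in which the bonds change, the electronic energy at B3LYP-D3(BJ)/def2-SVP in the gas phase stands at 20.8 kcal/mol above the complex of the two partners; C6-C1 is 2.08 Å long (bond order 0.53), N7-C3 is 2.13 Å long (0.44).

At 49% of that stretch the path is not yet at its end: the energy there lies 40.7 kcal/mol above the minimum at the product end of the path. The step has a reaction energy of -19.9 kcal/mol at B3LYP-D3(BJ)/def2-SVP in the gas phase, in electronic energy, between the minima at the two ends of the path. This step's reaction energy is better taken from ωB97M-V/def2-TZVP, which on the same geometries gives -29.2 kcal/mol.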